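Start with what hangs on the diazo carbon. In `COC(=O)[C:5](C(C)=O)=[N+:9]=[N-:1]`, C5 carries two carbonyl groups, a methyl ester and an acetyl group, and it bears no hydrogen. C5 is double-bonded to N9, which has the formal plus charge, and N9 is double-bonded to the end nitrogen N1, which has the formal minus charge. The other partner is `FC(F)(F)[C:2]#[CH:7]`. Here C2 holds the trifluoromethyl group and C7 holds one hydrogen, with a triple bond between the two carbons. So one end of the triple bond bears a substituent and the other end bears just its hydrogen. The product as drawn is `COC(=O)[C@@:5]1(C(C)=O)[N:9]=[N:1][C:2](C(F)(F)F)=[CH:7]1`.

As drawn, from left to right, this step is a 1,3-dipolar cycloaddition of a diazo compound to an alkyne.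

Reading across the arrow, two bonds form: C5-C7 forms and N1-C2 forms. No atom leaves, and every atom of both partners turns up in the product. The three atoms C5, N9 and N1 of the diazo unit and the two alkyne carbons C2 and C7 make up one ring of five atoms in the drawn product. C5-N9 drops to a single bond. C7-C2 goes from a triple bond to a double bond. N9-N1 is drawn as a double bond on both sides of the arrow, and the formal charges on N9 and N1 are gone in the product.

The drawing also fixes the orientation of the two partners. The end nitrogen N1 goes to the carbon that bears the trifluoromethyl group, and the diazo carbon C5 goes to the carbon that bears the hydrogen. In the ring, then, the trifluoromethyl group stands on C2, right next to N1, and the hydrogen stands on C7, right next to C5. The ester and the acetyl group both stay on C5. That carbon now has four different neighbours: N9, C7, the ester carbon and the acetyl carbonyl carbon. At the saddle point the reacting atoms form a ring of five atoms.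

A bond's progress is the share made of its change in Wiberg bond order from end to end of the path; the energies, electronic, in the gas phase, at B3LYP-D3(BJ)/def2-SVP, count from the complex of the two partners. 21.3 kcal/mol is the barrier, -38.0 kcal/mol the reaction energy. The saddle point has C5-C7 at 2.17 Å (bond order 0.33) and N1-C2 at 2.23 Å (bond order 0.28). 29%: so far, on the mean, the two forming bonds have come at the saddle point; over 233 steps of the class, computed alike, the median is 27%, and the middle eight tenths run from 23% to 30%: this step lies at the upper edge of that span, within a point of its end. Of these steps the half with a reaction energy of -44.0 kcal/mol or under has its saddle points at a median of 25%, the other half at 28%: in this class the bonds have come less far at the saddle points of the more downhill steps; this step is of the less downhill half. Three classes, computed alike and ordered by their median reaction energies, each with that median and, behind it, the median of how far the bonds have come at its saddle points: this step's own class, 233 steps: -44.0 kcal/mol, 27%; 45 steps of the kind a 1,3-dipolar cycloaddition of an azimine to an alkene: -26.9 kcal/mol, 39%; 42 steps of the kind a Chugaev elimination: +2.6 kcal/mol, 45%. On a next step of this step's class allow for 4 points to either side of the class's median: eight of ten or more of its steps lie within that; less far the more downhill that next step is.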